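Notes on this cycloaddition, starting from the drawings. The dipole is `C[N+:7](=[CH2:5])[CH2-:8]`. N7 carries a methyl group and a formal positive charge, C5 is doubly bonded to N7, and C8 is a methylene end with a formal negative charge. Neither C5 nor C8 carries any substituent beyond hydrogen. The alkene is `CO/[CH:2]=[CH:6]/C`. C2 bears the methoxy group, with its oxygen directly on the alkene carbon, while C6 bears a methyl group. The two substituents stand trans across the C2-C6 double bond.

The change as drawn is `C[N+:7](=[CH2:5])[CH2-:8].CO/[CH:2]=[CH:6]/C>>CO[C@H:2]1[CH2:8][N:7](C)[CH2:5][C@@H:6]1C`. Two bonds form, C5-C6 and C8-C2, and a five-membered ring closes through C2, C8, N7, C5 and C6. C2-C6 drops to a single bond, and C5-N7 drops to a single bond too. In the drawn product N7 has three single bonds, the formal charges are gone, and C2 and C6 are stereocentres.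

So where is the fork? Both paths make the same bonds, which means they go by name. Path 1 runs through an endo transition state and ends at `CO[C@@H]1CN(C)C[C@H]1C`. Endo and exo go by the alkene's methyl group here, and not by its ether group. Path 2 runs through an exo transition state and ends at `CO[C@H]1CN(C)C[C@@H]1C`. In each, the reacting atoms form a ring of five atoms. The two products are mirror images as drawn, but the hand shown is arbitrary, as each path gives both enantiomers equally.

From the structures alone, the forecaster reasoned that only the orientation of the alkene relative to the N7 methyl group would tell the two paths apart. The forecaster argued that a simple alkyl group on nitrogen would offer no strong electronic handle. The forecaster thought that a mild contact with the N7 methyl hydrogens would remain, offset on one path by a weak attraction to the oxygen lone pairs. The forecaster assumed that the methoxy and methyl groups would be of comparable size at the point of contact. The forecaster judged that these effects would nearly cancel, and that the two barriers would come out the same.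

The setting, unless another is named: electronic energy, ωB97M-V/def2-TZVP//B3LYP-D3(BJ)/def2-SVP, the gas phase, with a barrier measured from the separated molecules. The blind forecast that the two barriers would come out about the same holds: the barrier in electronic energy above the separated molecules at ωB97M-V/def2-TZVP//B3LYP-D3(BJ)/def2-SVP in the gas phase on path 2, 3.0 kcal/mol, and that on path 1, 4.0 kcal/mol, are about the same. Put as a gap, the barrier in electronic energy above the separated molecules at ωB97M-V/def2-TZVP//B3LYP-D3(BJ)/def2-SVP in the gas phase of path 1 and that of path 2 lie 1.0 kcal/mol apart, which counts as about the same. Path 2 and path 1 lie too close to name a winner.

What do the two saddle points look like? For the bonds under construction, by bond order is meant the Wiberg bond order in the IAO basis, at B3LYP-D3(BJ)/def2-SVP. The optimised exo structure has C5-C6 at 2.42 Å and C8-C2 at 2.48 Å at the transition state of path 2. On this path, C5-C6 and C8-C2 are about equally far along at the transition state of path 2. The endo structure has C5-C6 at 2.36 Å and C8-C2 at 2.54 Å at the transition state of path 1. Here too, C5-C6 and C8-C2 are about equally far along at the transition state of path 1. How far along the path do these structures sit? The calculation places them this way: the transition state is early in both paths.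

Now the two saddle points bond by bond, with the new bond at the methyl-bearing carbon C6 taken up next. Here C5-C6 at the transition state of path 2, 2.42 Å, is longer than that bond at the transition state of path 1, 2.36 Å. At the methoxy-bearing carbon C2, C8-C2 at the transition state of path 2, 2.48 Å, is shorter than that bond at the transition state of path 1, 2.54 Å. For the progress of the two new bonds, the two paths are about the same in the share of its change in bond order that C5-C6 has made and the share of its change in bond order that C8-C2 has made, all at the transition state.

What about the far end of each path, the two drawn products? Here the reaction energy in electronic energy between the separate, relaxed molecules of the two sides at ωB97M-V/def2-TZVP//B3LYP-D3(BJ)/def2-SVP in the gas phase on path 2, -70.3 kcal/mol, and that on path 1, -70.5 kcal/mol, are about the same. The small gap between these enantiomers can only come from the conformers computed. The same two saddle points also come with a second pair of barriers: the barrier in electronic energy above the separated molecules at B3LYP-D3(BJ)/def2-SVP in the gas phase on path 2, -0.5 kcal/mol, is lower than that on path 1, 0.8 kcal/mol.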